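Let us start at the board with what hangs on the reacting atoms in `N#C[C:3](=[CH2:7])[CH-:1][N+:2]#[C:8]C1CCC1>>N#C[C:3]1=[CH:1][N:2]=[C:8](C2CCC2)[CH2:7]1`. C3 carries the cyano group and is double-bonded to the methylene end, C7. Its other neighbour is C1, a carbon with a formal negative charge, joined to N2, which has the formal positive charge. N2 is triple-bonded to C8, and C8 bears the cyclobutyl group. The two ends of the chain are C7 and C8, and the one bond drawn as new is C8-C7. As drawn, C1-C3 rises to a double bond, C3-C7 drops to a single bond and N2-C8 drops to a double bond. The product, `N#CC1=CN=C(C2CCC2)C1`, holds a five-membered ring with one nitrogen in it. As drawn, from left to right, this step is a 1,5-electrocyclisation of a C-vinyl nitrile ylide.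

Now we ask two things about this one saddle point. How high does it stand? And when we speak of the barrier, how many numbers can that word cover on this board? For our working convention, here the level is ωB97M-V/def2-TZVP//B3LYP-D3(BJ)/def2-SVP in the gas phase, energies are told in electronic energy and a barrier is measured from the reactant at its lowest located minimum, save where something else is named. The calculation gives a 10.2 kcal/mol barrier at ωB97M-V/def2-TZVP//B3LYP-D3(BJ)/def2-SVP in the gas phase, in electronic energy, above the reactant at its lowest located minimum. Next we keep the structures exactly where they are and vary the method alone. With the saddle point and the minima on both sides kept as optimised at B3LYP-D3(BJ)/def2-SVP, the barrier in electronic energy above the reactant at its lowest located minimum in the gas phase comes to 14.0 kcal/mol at B3LYP-D3(BJ)/def2-SVP, 13.2 kcal/mol at PBE0-D3(BJ)/def2-SVP, 11.6 kcal/mol at PBE0-D3(BJ)/def2-TZVP and 10.2 kcal/mol at ωB97M-V/def2-TZVP. Each of these can be set against the level that supplied the geometries. Going from B3LYP-D3(BJ)/def2-SVP to PBE0-D3(BJ)/def2-SVP//B3LYP-D3(BJ)/def2-SVP, in electronic energy in the gas phase, moves the barrier, counted from the reactant at its lowest located minimum, by 0.8 kcal/mol: the two values count as about the same. Beside it we write that going from B3LYP-D3(BJ)/def2-SVP to PBE0-D3(BJ)/def2-TZVP//B3LYP-D3(BJ)/def2-SVP, in electronic energy in the gas phase, lowers the barrier, counted from the reactant at its lowest located minimum, by 2.4 kcal/mol.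

Where does the step lead once C8-C7 has closed? The step has a -44.6 kcal/mol reaction energy at B3LYP-D3(BJ)/def2-SVP in the gas phase, in electronic energy, between the minima at the two ends of the path. The same step has a -52.7 kcal/mol reaction energy at ωB97M-V/def2-TZVP//B3LYP-D3(BJ)/def2-SVP in the gas phase, in electronic energy, between the minima at the two ends of the path.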